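`C[C:5](=[O:9])[C:10](C(F)F)=[C:2]=[O:1].CO[C:3]#[CH:4]`

If I swap the 3-pyridyl group on C10 for a difluoromethyl group, what happens to this ring-forming step?

How high is the barrier with each group on C10, and what does each transition state look like? Let us begin with the drawing, which shows the difluoromethyl case: `C[C:5](=[O:9])[C:10](C(F)F)=[C:2]=[O:1].CO[C:3]#[CH:4]>>CO[c:3]1[o:9][c:5](C)[c:10](C(F)F)[c:2](=[O:1])[cH:4]1`. The 3-pyridyl partner differs in that one group and is written `C[C:5](=[O:9])[C:10](c1cccnc1)=[C:2]=[O:1]`. The other partner, `C#COC`, stays as it is in both reactions.

Now walk round the atoms with me. Two bonds form: O9-C3 and C2-C4. The product is drawn with a six-membered ring. As drawn, C5-C10 rises to a double bond, C10-C2 drops to a single bond, O9-C5 drops to a single bond, and C3-C4 drops from a triple to a double bond.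

Next, place the group that was changed. C10 forms no new bond of its own, but it stands in the new ring, directly next to C2 and C5. C2 is the carbon that bonds to C4, and C5 carries O9, the oxygen that bonds to C3. Three questions are open. Does the exchange touch the barrier? Does it alter how far each new bond has come? Does it alter where the step ends? We will take them one at a time.

Begin with the energy. Barriers are counted from the separated molecules; unless something else is named they are given in electronic energy, in the gas phase, at ωB97M-V/def2-TZVP//B3LYP-D3(BJ)/def2-SVP. In the calculation, from the 3-pyridyl member to the difluoromethyl member the barrier in electronic energy above the separated molecules at ωB97M-V/def2-TZVP//B3LYP-D3(BJ)/def2-SVP in the gas phase goes down by 2.5 kcal/mol, from 11.0 kcal/mol to 8.5 kcal/mol.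

Now we can look inside the two computed transition states, and one note on terms comes in here: the charges are IAO charges and the bond orders are of Wiberg's kind, in the IAO basis, at B3LYP-D3(BJ)/def2-SVP. C2 is a direct neighbour of the varied group, and the bond to ask about now is C2-C4. Has it come further than O9-C3, the new bond at the other end of the reacting atoms? At the transition state of the 3-pyridyl member, C2-C4 is further along than O9-C3. Put the question to the other structure, and at the transition state of the difluoromethyl member, C2-C4 is further along than O9-C3.

Where on the path do these saddle points stand? The transition state is early in both members.

What about the shared progress of the new bonds, the charges on the reacting atoms, and how evenly the bonds change? The two members are about the same in the mean share of their change in bond order that the two forming bonds have made, the charge on O9, the charge on C2, the charge on C3, the charge on C4 and the synchronicity, all at the transition state.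

Then look at where the step ends, with the product on one side and the separate molecules on the other. The reaction energy in electronic energy between the separate, relaxed molecules of the two sides at ωB97M-V/def2-TZVP//B3LYP-D3(BJ)/def2-SVP in the gas phase for the 3-pyridyl member, -73.0 kcal/mol, is higher than that for the difluoromethyl member, -74.2 kcal/mol.

One more comparison remains, and I leave it to you to set it beside the gap we met at the start and judge how far that gap hangs on the method. The barrier in electronic energy above the separated molecules at B3LYP-D3(BJ)/def2-SVP in the gas phase for the difluoromethyl member, 2.8 kcal/mol, is lower than that for the 3-pyridyl member, 5.6 kcal/mol.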